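Start with the ring of atoms in which the bonds change, and for that you need the reaction in front of you: `[CH2:3]=[N+:6]=[N-:5].C[C:8]#[C:7]c1ccccn1>>C[C:8]1=[C:7](c2ccccn2)[CH2:3][N:6]=[N:5]1`. At the saddle point the reacting atoms form a ring of five atoms: C3, N6, N5, C8 and C7.

What can you read off the two sides? On the left, `[CH2:3]=[N+:6]=[N-:5]` has C3 doubly bonded to N6, with a formal positive charge on N6 and a formal negative charge on N5. In `C[C:8]#[C:7]c1ccccn1`, C7 carries the pyridine ring, C8 carries the methyl group, and a triple bond joins the two. Which new bonds must you draw? C3-C7 forms, and N5-C8 forms. C3-N6 drops to a single bond. On the right, in `C[C:8]1=[C:7](c2ccccn2)[CH2:3][N:6]=[N:5]1`, C7 and C8 are joined by a double bond, and C3 is a methylene group between C7 and N6.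

The step drawn here, read from left to right, is a 1,3-dipolar cycloaddition of a diazo compound to an alkyne.

Now to the energy. The saddle point and the minima on both sides were optimised at B3LYP-D3(BJ)/def2-SVP. Two other levels, M06-2X/def2-TZVP and ωB97X-D/6-311+G(d,p), are single points on those geometries. That leaves you two questions. How high is the barrier at each level? And how far does each of the other levels stand from the geometry's own?

Energies are given in electronic energy at B3LYP-D3(BJ)/def2-SVP in the gas phase and a barrier is counted from the separated molecules, unless something else is named. The calculation gives this step a barrier of 10.8 kcal/mol in electronic energy above the separated molecules at B3LYP-D3(BJ)/def2-SVP in the gas phase. The first single point brings a barrier of 16.0 kcal/mol in electronic energy above the separated molecules at M06-2X/def2-TZVP//B3LYP-D3(BJ)/def2-SVP in the gas phase. The second single point returns a barrier of 15.2 kcal/mol in electronic energy above the separated molecules at ωB97X-D/6-311+G(d,p)//B3LYP-D3(BJ)/def2-SVP in the gas phase.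

What about the two ends of the step? Here you have a reaction energy of -56.9 kcal/mol in electronic energy between the separate, relaxed molecules of the two sides at B3LYP-D3(BJ)/def2-SVP in the gas phase. The first single point yields a reaction energy of -53.9 kcal/mol in electronic energy between the separate, relaxed molecules of the two sides at M06-2X/def2-TZVP//B3LYP-D3(BJ)/def2-SVP in the gas phase. The second one comes out with a reaction energy of -59.5 kcal/mol in electronic energy between the separate, relaxed molecules of the two sides at ωB97X-D/6-311+G(d,p)//B3LYP-D3(BJ)/def2-SVP in the gas phase.

Now go back to the barrier and take the levels in the same order. What separates each one from the geometry's own level? Going from B3LYP-D3(BJ)/def2-SVP to M06-2X/def2-TZVP//B3LYP-D3(BJ)/def2-SVP, in electronic energy in the gas phase, raises the barrier, counted from the separated molecules, by 5.2 kcal/mol. Next, going from B3LYP-D3(BJ)/def2-SVP to ωB97X-D/6-311+G(d,p)//B3LYP-D3(BJ)/def2-SVP, in electronic energy in the gas phase, raises the barrier, counted from the separated molecules, by 4.4 kcal/mol.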